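`O=[C:6]1[CH2:1][CH:8]=[C:2]1C(F)F`

Four ring atoms and a ketone: that is what I see first. C6 carries the carbonyl oxygen. Its two ring neighbours are C1, a methylene with two hydrogens, and C2, which bears the difluoromethyl group. C2 also holds the ring double bond to C8, the ring carbon with one hydrogen. So the fluorinated group sits right on the alkene carbon next to the carbonyl.

The step as drawn is `O=[C:6]1[CH2:1][CH:8]=[C:2]1C(F)F>>O=[C:6]=[C:2](C(F)F)[CH:8]=[CH2:1]`. The step drawn here, read from left to right, is an electrocyclic ring opening of a cyclobutenone to a vinylketene. Reading across the arrow, the ring bond C6-C1 breaks, so C1 comes away from the carbonyl carbon. C6-C2 rises to a double bond, C8-C1 rises to a double bond, and C2-C8 drops to a single bond. The difluoromethyl group stays on C2 throughout.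

The saddle point for this change and the minima on both sides were optimised at B3LYP-D3(BJ)/def2-SVP in gas phase, and every other level here is a single point on those geometries. A barrier from a paper is always a barrier at some level, and three things are open. How high is this barrier at each level? What energy separates the two sides? How far does each level sit from the geometry's own?

For everything that comes now, barriers are counted from the reactant at its lowest located minimum; unless something else is named they are given in electronic energy, in the gas phase, at B3LYP-D3(BJ)/def2-SVP. As for the barrier itself, on the geometries optimised at B3LYP-D3(BJ)/def2-SVP, the saddle point's and those of the minima on both sides, the barrier in electronic energy above the reactant at its lowest located minimum in the gas phase comes to 25.2 kcal/mol at B3LYP-D3(BJ)/def2-SVP, 26.3 kcal/mol at B3LYP/6-31G(d), 25.6 kcal/mol at B3LYP/def2-SVP, 23.9 kcal/mol at B3LYP-D3(BJ)/def2-TZVP, 29.4 kcal/mol at M06-2X/6-31G(d) and 26.8 kcal/mol at PBE0-D3(BJ)/def2-TZVP.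

Now the two sides of the arrow. Between the drawn molecules the calculation finds a -5.8 kcal/mol reaction energy in electronic energy between the separate, relaxed molecules of the two sides at B3LYP-D3(BJ)/def2-SVP in the gas phase. Next stand a -3.4 kcal/mol reaction energy in electronic energy between the separate, relaxed molecules of the two sides at B3LYP/6-31G(d)//B3LYP-D3(BJ)/def2-SVP in the gas phase and a -5.2 kcal/mol reaction energy in electronic energy between the separate, relaxed molecules of the two sides at B3LYP/def2-SVP//B3LYP-D3(BJ)/def2-SVP in the gas phase. Then comes a -7.0 kcal/mol reaction energy in electronic energy between the separate, relaxed molecules of the two sides at B3LYP-D3(BJ)/def2-TZVP//B3LYP-D3(BJ)/def2-SVP in the gas phase. The remaining two levels give a -2.6 kcal/mol reaction energy in electronic energy between the separate, relaxed molecules of the two sides at M06-2X/6-31G(d)//B3LYP-D3(BJ)/def2-SVP in the gas phase and a -1.7 kcal/mol reaction energy in electronic energy between the separate, relaxed molecules of the two sides at PBE0-D3(BJ)/def2-TZVP//B3LYP-D3(BJ)/def2-SVP in the gas phase.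

Back to the barrier, with each level set against the geometry's own. Taking the levels in turn, going from B3LYP-D3(BJ)/def2-SVP to B3LYP/6-31G(d)//B3LYP-D3(BJ)/def2-SVP, in electronic energy in the gas phase, raises the barrier, counted from the reactant at its lowest located minimum, by 1.1 kcal/mol. The dispersion term comes next, and at B3LYP-D3(BJ)/def2-SVP, in electronic energy, the D3(BJ) dispersion term moves the barrier, counted from the reactant at its lowest located minimum, by 0.4 kcal/mol, which counts as about the same. Next in the row, going from B3LYP-D3(BJ)/def2-SVP to B3LYP-D3(BJ)/def2-TZVP//B3LYP-D3(BJ)/def2-SVP, in electronic energy in the gas phase, lowers the barrier, counted from the reactant at its lowest located minimum, by 1.3 kcal/mol. Two levels remain. On to the next name, going from B3LYP-D3(BJ)/def2-SVP to M06-2X/6-31G(d)//B3LYP-D3(BJ)/def2-SVP, in electronic energy in the gas phase, raises the barrier, counted from the reactant at its lowest located minimum, by 4.1 kcal/mol. And for the last name in the row, going from B3LYP-D3(BJ)/def2-SVP to PBE0-D3(BJ)/def2-TZVP//B3LYP-D3(BJ)/def2-SVP, in electronic energy in the gas phase, raises the barrier, counted from the reactant at its lowest located minimum, by 1.6 kcal/mol.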